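How high is the barrier when an aryl group on palladium moves onto a bound methyl acrylate? Here is the step, from start to end: `[Pd:3]<-1(<-[P:5](c2ccccc2)(c2ccccc2)c2ccccc2)([Br:1])([c:6]2ccc(c(N3CCN(c4c5c(C)n[nH]c5ncn4)CC3)c2)C)<-[CH:2](=[CH2:4]1)C(OC)=O>>[Pd:3]<-1<-2([Br:1])([C@H:2](C(=O)OC)[CH2:4][c:6]32ccc(C)c([cH]13)N1CCN(c2c3c(C)n[nH]c3ncn2)CC1)<-[P:5](c1ccccc1)(c1ccccc1)c1ccccc1`

What happens here is the shift of an aryl carbon from palladium to a bound alkene. In the starting complex Pd3 bears triphenylphosphine and bromide. Pd3 is bonded as well to C6 of the aryl ring and to C2 and C4 of the alkene, and C2 carries the methyl ester. The aryl ring bears a methyl group and a piperazine, whose other nitrogen links to a methylated pyrazolopyrimidine. Behind both geometries and energies stands a neural network potential, OrbMol v2. In the drawing C6-C4 forms while Pd3-C4 breaks and Pd3-C6 loosens. On Pd3, C6 lies opposite Br1 at the start and C2 opposite P5 at the end, and no rearranged form was computed. At the start the alkene already lies in the plane of the other ligands, and the cost of turning it from an upright form is not counted. At the end the ring that moved is held side-on by Pd3, through C6 and a neighbouring carbon, drawn as two arrows.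

The forecaster had the structures, the type of step, the method and a remark on the start, but no number. It reasoned that a neutral complex offered no vacant cationic site, and that bromide, staying bound and donating into the metal, left Pd3 less electrophilic and made the step moderately costly. It judged the Pd3-C6 bond short and strong at the start, with C6 opposite the weakly donating Br1, while P5 opposite the alkene loosened that alkene's hold and helped it slip toward C6. It took the ester on C2 to polarise the alkene, making C4 the electrophilic end that received the aryl group, while Pd3 kept an alpha-ester carbon with a strengthened bond to the metal. That match and the open surroundings of C4 pulled the barrier down in its view, and it set the distant piperazine and heteroaryl groups aside, granting the methyl group only a slight push toward migration. It pictured a cyclic saddle point through Pd3, C2, C4 and C6, in which the ipso carbon stayed attached to Pd3 through the aryl pi system. It also judged the end clearly downhill, with a carbon-carbon sigma bond replacing a pi bond and an arene contact at C6 filling the open site.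

The calculation takes up the new bond first. At the outset C6-C4 is 2.69 Å, at the top 1.99 Å, at the finish 1.52 Å. The guess for C6-C4 at the saddle, 2.05 Å, came out 0.06 Å too long. The bond to the migrating carbon comes next. Pd3-C6 is 2.02 Å at the outset and 2.10 Å at the top. For Pd3-C6 in the transition structure the forecast came to 2.09 Å, 0.01 Å too short. Then come the alkene carbons. At the outset Pd3-C4 is 2.34 Å, at the top 2.30 Å, at the finish 2.66 Å. C2-C4 stands at 1.42 Å at the top, against 1.35 Å at the outset and 1.52 Å at the finish. Pd3-C2 is 2.11 Å at the top and 2.06 Å at the finish. Both remaining ligands stay bonded to Pd3 at every point. Pd3-P5 is 2.27 Å at the outset, 2.32 Å at the top and 2.39 Å at the finish. Pd3-Br1 runs from 2.54 Å at the outset to 2.47 Å at the top and to 2.45 Å at the finish.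

OrbMol v2 was fitted to ωB97M-V/def2-TZVPD; a small network trained at this level on similar steps corrected the electronic energies. Now to the energies. Gas-phase electronic energy is meant, measured from the starting minimum, where nothing else is named. The computation yields a saddle point 9.9 kcal/mol above the start in electronic energy. A single starting conformer stands behind the barrier. It also gives a free energy barrier of 11.6 kcal/mol at 298 K and one atmosphere (low modes treated after Grimme). Thermal terms come from the potential without the correction. On the barrier in electronic energy the forecaster named 17.0 kcal/mol, which is 7.1 kcal/mol too high. The step ends 11.9 kcal/mol below its start in electronic energy. The same saddle point sets 21.8 kcal/mol in electronic energy for the reverse step. In free energy at 298 K, end minus start is -8.9 kcal/mol. The guess of -13.0 kcal/mol for the end minus the start in electronic energy came out 1.1 kcal/mol too low.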